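Start with what sits on the reacting atoms in `C=[C:2]([OH:8])[C:9](C)=[C:6](N)N>>C=[C:2]=[C:9](C)[C:6](N)(N)[OH:8]`: C2 carries the hydroxyl oxygen O8 and a methylene end, C9 carries a methyl group, and C6 carries two amino groups. The class of this step gathers steps that start from one molecule, drawn from two public data sets and recomputed at one level, in each of which, as here, a carbon-oxygen bond forms, a carbon-oxygen bond breaks, a carbon-carbon single bond becomes a double bond and a carbon-carbon double bond becomes a single bond. Of a structure only the changing bonds, and which of them have an atom in common, decide on membership; 10 non-hydrogen atoms is the largest member's size.

Now this one molecule. The reactant is an open-chain diene, four carbons in a row: the methylene carbon, C2, C9, C6, with a double bond at each end of the chain and the single bond C2-C9 between them. None of C2, C9 and C6 bears a hydrogen. As drawn, O8 and C6 are linked through C2 and C9, three bonds apart. In this step the hydroxyl group changes carbon, across C9: C2-O8 breaks and C6-O8 forms. C6-C9 drops to a single bond and C2-C9 rises to a double bond. At the saddle point the reacting atoms C2, C9, C6 and O8 form a ring of four atoms. New in the product is an allene unit: C2 has a double bond on each side, one to the methylene carbon and one to C9. C6 is now a carbon with four single bonds, to two amino groups, to O8 and to C9.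

Measured from the minimum at the reactant end of the path, the two barriers share one level, B3LYP-D3(BJ)/def2-SVP, which also gave geometries and harmonic frequencies; the gas counts as ideal, 1 atm, 298.15 K; in this class one molecule passes through the saddle point. To the electronic barrier are added the changes in zero-point energy and thermal enthalpy and the entropy term, which is minus the temperature times the change in entropy. For this step the calculation gives 67.3 kcal/mol in electronic energy and 64.1 kcal/mol in free energy: its correction is -3.2 kcal/mol. A lone molecule gives up neither its translation nor much of its rotation on the way up, so the entropy term stays small: -0.2 kcal/mol. 284 steps of the class are counted: their median correction is -2.2 kcal/mol, and four of five run from -3.3 kcal/mol to -0.7 kcal/mol; this step's correction lies inside that range. On a further step of the class take 2.2 kcal/mol off the electronic barrier and keep a margin of 1.5 kcal/mol: that held in at least four of five counted steps. For this step the median correction gives 65.1 kcal/mol, the computed barrier 64.1 kcal/mol: a gap of 1.0 kcal/mol, inside the margin.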